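Two bonds have to change in `CC[B:3](CC)[C@@H:5]1[CH:6]=[CH:9][C:2](OC)=[CH:1]1>>CC[B:3](CC)[C@H:6]1[CH:5]=[CH:1][C:2](OC)=[CH:9]1`: B3-C6 forms and B3-C5 breaks. I read the ring next. It is a five-membered carbon ring. C5 carries the boron, and the boron carries two ethyl groups. C2 carries a methoxy group. On the left, C6-C9 and C2-C1 are drawn double, and C5-C1 and C9-C2 are drawn single. On the right, that pattern is reversed. So C5-C1 rises to a double bond, and C9-C2 rises to a double bond. C6-C9 drops to a single bond, and C2-C1 drops to a single bond. The boron ends on C6, the ring atom next to C5, and the methoxy group stays on C2. That settles the connectivity.

The step drawn here, read from left to right, is a [1,5]-sigmatropic shift of a boryl group around a cyclopentadiene ring. The two sides of this step are mirror images of one molecule, which a drawing without stereo marks does not show: the step is degenerate.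

Now the energy. The saddle point and the minima on both sides were optimised at B3LYP-D3(BJ)/def2-SVP, and every other level here is a single point on those geometries. I write down what is open. How high is the barrier at the geometry's own level? What does a change of level do to it? What is the reaction energy at each level? The setting, unless another is named: electronic energy, B3LYP-D3(BJ)/def2-SVP, the gas phase, with a barrier measured from the reactant at its lowest located minimum.

I take the shifts before the barriers. I start with the level that shares its basis set with the geometry's own. In electronic energy in the gas phase, the change from B3LYP-D3(BJ)/def2-SVP to B3LYP/def2-SVP//B3LYP-D3(BJ)/def2-SVP moves the barrier, counted from the reactant at its lowest located minimum, by 0.3 kcal/mol: the two values count as about the same. Now I take the level whose name differs in both parts. In electronic energy in the gas phase, the change from B3LYP-D3(BJ)/def2-SVP to M06-2X/6-311+G(d,p)//B3LYP-D3(BJ)/def2-SVP moves the barrier, counted from the reactant at its lowest located minimum, by 0.8 kcal/mol: the two values count as about the same.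

Now I want the barriers themselves, in the same order. The geometry's own level comes to an 8.4 kcal/mol barrier at B3LYP-D3(BJ)/def2-SVP in the gas phase, in electronic energy, above the reactant at its lowest located minimum. The level of the first shift comes to an 8.7 kcal/mol barrier at B3LYP/def2-SVP//B3LYP-D3(BJ)/def2-SVP in the gas phase, in electronic energy, above the reactant at its lowest located minimum. The level of the second shift comes to a 7.6 kcal/mol barrier at M06-2X/6-311+G(d,p)//B3LYP-D3(BJ)/def2-SVP in the gas phase, in electronic energy, above the reactant at its lowest located minimum.

That leaves the reaction energies, and I keep the same order. I start from a 0.0 kcal/mol reaction energy at B3LYP-D3(BJ)/def2-SVP in the gas phase, in electronic energy, between the reactant and the product, each at its lowest located minimum. Next comes a 0.0 kcal/mol reaction energy at B3LYP/def2-SVP//B3LYP-D3(BJ)/def2-SVP in the gas phase, in electronic energy, between the reactant and the product, each at its lowest located minimum. The third entry is a 0.0 kcal/mol reaction energy at M06-2X/6-311+G(d,p)//B3LYP-D3(BJ)/def2-SVP in the gas phase, in electronic energy, between the reactant and the product, each at its lowest located minimum.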